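A: How high is the barrier in this molecule?

B: Start from the drawing. `[CH2:2]1[CH2:9][N:3]([CH2:6][CH2:1][CH:7]1[CH2:8]N(CC)CC)[C:4]([C@@H](c1ccccc1)NC(=O)c1ccc2cc[nH]c2c1)=[O:5]`

A: Which part moves?

B: The motion is a piperidine ring passing out of its chair. The ring runs through C1, C6, N3, C9, C2 and C7, and the bond C7-C1 closes it. N3 carries an acyl group through C4, with O5 on C4, and the carbon beyond C4 bears a phenyl ring and an indole amide. C8 leads out to a diethylamino group. C8 on C7 is equatorial in the starting chair.

A: Where do the energies come from?

B: A neural network potential named OrbMol v2 provided the coordinates and energies. First, though, comes the blind forecast, made from the drawing and the motion alone.

B: The forecaster took N3 for an amide nitrogen, almost flat, with its lone pair delocalised into the carbonyl at C4, and reasoned that this flat corner already held the torsions around N3 near what the twist form needed. The chair therefore looked a little less rigid than in cyclohexane. The forecaster placed the main cost in eclipsing along C1-C7, C2-C7, C1-C6 and C2-C9 at a half-chair-like transition state, partly relieved by the flat nitrogen. C8, the forecaster thought, could swing to a sideways position in the twist-boat and meet only mild contact, while the diethylamino end rotated away. The acyl group on N3 was expected to stay in line with the ring nitrogen, its contact with the hydrogens on C6 and C9 changing little, and the indole amide and phenyl ring were taken as spectators. The twist-boat was therefore placed above the chair, pushed down a little by the amide and up a little by the substituent.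

A: And the calculation?

B: A chair lies at the start and a twist-boat at the end. The scale is gas-phase electronic energy, from the starting form, where nothing else is named. The ring crosses a barrier of 9.9 kcal/mol in electronic energy. A single starting conformer stands behind the barrier. On the barrier in electronic energy the forecaster named 9.5 kcal/mol, which is 0.4 kcal/mol too low.

A: What about the end point?

B: The second minimum sits 1.7 kcal/mol above the first in electronic energy. The guess of 5.0 kcal/mol for end minus start in electronic energy proved 3.3 kcal/mol too high. The ring pays 8.2 kcal/mol in electronic energy for the reverse step.

A: What does the free energy give?

B: The vibrational frequencies give 10.3 kcal/mol as the free energy of activation at 298 K (Grimme's treatment of low modes). In free energy at 298 K the end lies at 3.2 kcal/mol against the start.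

A: How does N3 sit along the way?

B: The total of the bond angles around N3 reads 360° in the transition state, against about 360° in the chair and about 360° in the twist-boat. The tilt about N3-C4, counted from flat, is about 10° at the saddle point.

A: What stands behind these energies?

B: The potential was fitted to ωB97M-V with def2-TZVPD.

A: And what lies outside this path?

B: Other ways out of this chair, and the other chair, were not computed.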